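`C[n:2]1[n:6][n:4][c:5](-c2ccc(C(F)F)cc2)[n:7]1`

The bonds that have to break are C5-N4 and N2-N6, in the reaction `C[n:2]1[n:6][n:4][c:5](-c2ccc(C(F)F)cc2)[n:7]1>>C[N-:2][N+:7]#[C:5]c1ccc(C(F)F)cc1.[N:6]#[N:4]`. The step drawn here, read from left to right, is a loss of dinitrogen from a 2-substituted tetrazole to a nitrile imine. The reactant, `C[n:2]1[n:6][n:4][c:5](-c2ccc(C(F)F)cc2)[n:7]1`, is a five-membered ring of four nitrogen atoms and one carbon atom. Its ring atoms run in the order N2, N6, N4, C5, N7, and N7 is bonded in turn to N2. A methyl group sits on N2, which has three neighbours in the tetrazole: that methyl carbon, N6 and N7. C5 is the only ring carbon and bears a benzene ring, whose difluoromethyl group stands para to the ring's link to C5. N6, N4 and N7 carry no substituent. There are two products. The small one, `[N:6]#[N:4]`, is dinitrogen, built from N6 and N4 alone, and its N6-N4 bond is drawn as a triple bond. The other, `C[N-:2][N+:7]#[C:5]c1ccc(C(F)F)cc1`, is an open chain in which N7 stands between N2 and C5. Its C5-N7 bond is drawn as a triple bond. N2 has two neighbours in this chain and bears a formal negative charge, while N7 bears a formal positive charge; the chain as a whole is neutral. As drawn, no bond forms between atoms that are unbonded in the tetrazole. The loss of C5-N4 and N2-N6 cuts the ring at two places and separates the N6 and N4 pair from N2, N7 and C5.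

Both levels are run on one set of geometries, from B3LYP-D3(BJ)/def2-SVP; reaction energies are differences between the separate, relaxed molecules of the two sides; the comparison is of electronic energies in the gas phase. The reaction energy of this step is 28.4 kcal/mol at B3LYP-D3(BJ)/def2-SVP, 20.9 kcal/mol at B3LYP-D3(BJ)/def2-TZVP; the shift is -7.5 kcal/mol. Over 274 counted steps of this class, the shift has a median of -7.1 kcal/mol, eight of ten from -7.6 kcal/mol to -6.4 kcal/mol; this step is among those counted and lies inside that span. Given a further step of the class, take 7.1 kcal/mol off the value at B3LYP-D3(BJ)/def2-SVP, and the result estimates that step's reaction energy at B3LYP-D3(BJ)/def2-TZVP, give or take 0.7 kcal/mol, as far as that span reaches from the median; it is the shift's spread that the margin measures: how near either level comes to the true value is another matter. For this step the rule yields 28.4 kcal/mol less 7.1 kcal/mol, that is 21.3 kcal/mol, against 20.9 kcal/mol at B3LYP-D3(BJ)/def2-TZVP; the difference, 0.4 kcal/mol, is inside the margin.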